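Which groups sit at the reacting atoms of `Fc1ccc([N:7]=[N+:1]=[N-:9])cc1.CC(=O)OCC[C:6]#[CH:3]>>CC(=O)OCC[c:6]1[n:7](-c2ccc(F)cc2)[n:1][n:9][cH:3]1`? N7 of the azide carries the para-fluorophenyl ring. C6 of the alkyne carries the chain that ends in the ester group, and C3 carries a hydrogen. The new bonds N7-C6 and N9-C3 form, so a five-membered ring closes with the aryl ring on N7 next to the chain on C6.

As drawn, from left to right, this step is a 1,3-dipolar cycloaddition of an azide to an alkyne.

What has to be known about this step? The height of its barrier comes first. The forecaster reasoned that the barrier would be set by the azide losing conjugation and the alkyne bending. It thought the para-fluorophenyl group would do little to lower the barrier. It judged that the alkyne would get no strong acceleration from its chain. The forecaster expected a further penalty from bringing the aryl ring toward the chain. For the whole step, the forecaster reasoned that two pi bonds would be traded for two sigma bonds. It expected the new ring and the end of the azide's charge separation to favour the product.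

Which number should answer this, and counted from where? As a convention, energies are given in electronic energy at ωB97M-V/def2-TZVP//B3LYP-D3(BJ)/def2-SVP in the gas phase and a barrier is counted from the separated molecules, unless something else is named. For the saddle point the calculation arrives at a barrier that comes to 19.4 kcal/mol above the separated molecules, in electronic energy at ωB97M-V/def2-TZVP//B3LYP-D3(BJ)/def2-SVP in the gas phase. The blind forecast of 25.0 kcal/mol for the barrier in electronic energy above the separated molecules at ωB97M-V/def2-TZVP//B3LYP-D3(BJ)/def2-SVP in the gas phase lies 5.6 kcal/mol over the calculated value.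

Is a bare electronic energy enough? The next kind of energy brings a barrier that comes to 20.3 kcal/mol above the separated molecules, in electronic energy with zero-point energy at ωB97M-V/def2-TZVP//B3LYP-D3(BJ)/def2-SVP in the gas phase. The enthalpy of activation is the heat that must go in, at constant pressure, to carry the separated molecules to the saddle point. Here the step shows a barrier that comes to 19.8 kcal/mol above the separated molecules, in enthalpy at ωB97M-V/def2-TZVP//B3LYP-D3(BJ)/def2-SVP in the gas phase. On the geometry's own level, the barrier, counted from the separated molecules, moves by 0.4 kcal/mol when enthalpy takes the place of electronic energy at B3LYP-D3(BJ)/def2-SVP in the gas phase: the two values count as about the same.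

What of free energy? The calculation now has a barrier that comes to 33.9 kcal/mol above the separated molecules, in free energy (harmonic, 1 atm) at ωB97M-V/def2-TZVP//B3LYP-D3(BJ)/def2-SVP in the gas phase. On the geometry's own level again, the barrier, counted from the separated molecules, rises by 14.5 kcal/mol when free energy (harmonic, 1 atm) takes the place of electronic energy at B3LYP-D3(BJ)/def2-SVP in the gas phase. Another treatment of the low modes yields a barrier that comes to 34.8 kcal/mol above the separated molecules, in free energy (low modes after Grimme, 1 atm) at ωB97M-V/def2-TZVP//B3LYP-D3(BJ)/def2-SVP in the gas phase. Another standard state yields a barrier that comes to 32.0 kcal/mol above the separated molecules, in free energy (harmonic, 1 M) at ωB97M-V/def2-TZVP//B3LYP-D3(BJ)/def2-SVP in the gas phase. Both choices at once yield a barrier that comes to 32.9 kcal/mol above the separated molecules, in free energy (low modes after Grimme, 1 M) at ωB97M-V/def2-TZVP//B3LYP-D3(BJ)/def2-SVP in the gas phase.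

And if the method changes while the structures stay? Level after level on the same structures (the saddle point and the minima on both sides, from B3LYP-D3(BJ)/def2-SVP), the barrier in electronic energy above the separated molecules in the gas phase reads 12.5 kcal/mol at B3LYP-D3(BJ)/def2-SVP, 10.6 kcal/mol at B3LYP-D3(BJ)/6-31G(d), 17.2 kcal/mol at M06-2X/6-31G(d), 16.8 kcal/mol at ωB97X-D/def2-SVP and 19.4 kcal/mol at ωB97M-V/def2-TZVP. Set against the geometry's own level, from B3LYP-D3(BJ)/def2-SVP to B3LYP-D3(BJ)/6-31G(d)//B3LYP-D3(BJ)/def2-SVP the barrier, counted from the separated molecules, falls by 1.9 kcal/mol; both barriers are in electronic energy in the gas phase. In the next comparison, from B3LYP-D3(BJ)/def2-SVP to M06-2X/6-31G(d)//B3LYP-D3(BJ)/def2-SVP the barrier, counted from the separated molecules, rises by 4.7 kcal/mol; both barriers are in electronic energy in the gas phase. In the third, from B3LYP-D3(BJ)/def2-SVP to ωB97X-D/def2-SVP//B3LYP-D3(BJ)/def2-SVP the barrier, counted from the separated molecules, rises by 4.3 kcal/mol; both barriers are in electronic energy in the gas phase.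

Where does the step lead? The path ends with a -64.2 kcal/mol reaction energy between the minima at the two ends of the path, in electronic energy at ωB97M-V/def2-TZVP//B3LYP-D3(BJ)/def2-SVP in the gas phase. The same minima carry a -61.8 kcal/mol reaction energy between the minima at the two ends of the path, in electronic energy at B3LYP-D3(BJ)/def2-SVP in the gas phase. The separate molecules show a -73.1 kcal/mol reaction energy between the separate, relaxed molecules of the two sides, in electronic energy at ωB97M-V/def2-TZVP//B3LYP-D3(BJ)/def2-SVP in the gas phase. As to the energy of the whole step, the blind forecast of -55.0 kcal/mol for the reaction energy in electronic energy between the separate, relaxed molecules of the two sides at ωB97M-V/def2-TZVP//B3LYP-D3(BJ)/def2-SVP in the gas phase lies 18.1 kcal/mol over the calculated value.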